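Start with what the forecaster could see, and what it could not. It had the drawn structures, the list of bonds that change, and the method to be used. It had no number from the calculation. You are in the same position for the next few minutes, so look at the reactant `C=N[CH:4]([N:3]=C)[O:9][CH:6]=O` with me.

What sits on C4? Two imine nitrogens, one of them N3, and the oxygen O9, which in turn carries the formyl carbon C6. The products are two molecules of one and the same constitution, `C=N[CH:4]=[O:9]` and `C=[N:3][CH:6]=O`. To get there, C6-N3 forms, O9-C6 breaks and C4-N3 breaks, while C4-O9 rises to a double bond. The atoms O9, C4, N3 and C6 are all you need to follow.

How did the forecaster argue from this? The forecaster pictured the formyl group as shared between oxygen and nitrogen in a tight ring. It reasoned that the lone pair on N3 could reach C6 without any twisting of the imine, and that C6 would welcome the attack. The forecaster argued that the other imine nitrogen on C4 would support C4 as N3 departs, and that the new carbonyl bond to O9 would pay for the lost ester link. The forecaster thought these helps would pull the barrier down, yet it expected the tight ring and the breaking of two single bonds against the making of one to keep the climb costly. For the geometry, it expected C4-N3 to be stretched beyond a normal single bond at the saddle point. The new C6-N3 contact should be the shorter of the two, since the forecaster thought that the attack of nitrogen on the formyl carbon leads the event. With making and breaking judged about equally advanced, the saddle point should lie in the middle of the path.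

Now to the optimised saddle point. The reacting atoms form a ring of four atoms there, and the structure carries a single imaginary frequency of 245i cm-1. How close has the nitrogen come to the formyl carbon? The calculation finds C6-N3 at 1.59 Å at the transition state, on the way to C6-N3 at 1.40 Å at the product end of the path. The blind forecast of 1.85 Å for C6-N3 at the transition state is 0.26 Å longer than the calculated value.

And the bond that N3 has to give up? It starts with C4-N3 at 1.45 Å at the reactant end of the path, and the saddle point has C4-N3 at 1.51 Å at the transition state. On this length, the forecast of 1.95 Å for C4-N3 is 0.44 Å longer than the calculated value. The guess that C6-N3 would be the shorter of the two does not hold: at the saddle point it is the longer.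

The third bond of the ring is the ester link, and you find O9-C6 at 1.35 Å at the reactant end of the path and O9-C6 at 1.85 Å at the transition state. Which motion carries the molecule over the top? In the vibration, O9-C6 makes up 80% of the stretching of the three forming and breaking bonds in the imaginary mode, while C4-N3 makes up 3% of the stretching of the three forming and breaking bonds in the imaginary mode.

Lengths are one way to look; bond orders are another. A word on definitions: the bond orders are of Wiberg's kind, in the IAO basis and the charges are IAO charges, at B3LYP-D3(BJ)/def2-SVP. Bond by bond, C6-N3 stands at 65% of its change in bond order at the transition state, and O9-C6 stands at 61% of its change in bond order. For the remaining bond, C4-N3 stands at 15% of its change in bond order. On average, then, making is further advanced than breaking, whereas the forecaster had judged them about equal. As for the sequence, along the path C4-N3 lags behind O9-C6. Over all of them, the three forming and breaking bonds have made 47% of their change in bond order on average at the transition state. Where does that put the saddle point on the path? The blind forecast that the transition state would be central holds: the saddle point is central.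

What remains is the height. The convention comes before the number: barriers are counted from the minimum at the reactant end of the path; unless something else is named they are given in electronic energy, in the gas phase, at ωB97M-V/def2-TZVP//B3LYP-D3(BJ)/def2-SVP. Between the two ends of the path lies an 11.5 kcal/mol reaction energy in electronic energy between the minima at the two ends of the path at ωB97M-V/def2-TZVP//B3LYP-D3(BJ)/def2-SVP in the gas phase. The climb itself comes out as a barrier of 35.4 kcal/mol in electronic energy above the minimum at the reactant end of the path at ωB97M-V/def2-TZVP//B3LYP-D3(BJ)/def2-SVP in the gas phase. Set against it, the blind forecast of 33.0 kcal/mol for the barrier in electronic energy above the minimum at the reactant end of the path at ωB97M-V/def2-TZVP//B3LYP-D3(BJ)/def2-SVP in the gas phase lies 2.4 kcal/mol under the calculated value.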